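At the reactant end of the path stand two separate molecules, and the discussion of this case has to begin with what each of them brings. One is `CC(=O)[CH:2]=[N+:7]=[N-:6]`. Its C2 carries a hydrogen and an acetyl group and is drawn with a double bond to N7; N7 bears the positive formal charge and is in turn double-bonded to the terminal N6, which bears the negative one. The other is `CCO[C:5]1=[CH:1]CCC1`, a ring of five carbon atoms in which C5 carries the ethoxy group and is double-bonded to C1, and C1 carries a hydrogen. The whole step, as drawn, is `CC(=O)[CH:2]=[N+:7]=[N-:6].CCO[C:5]1=[CH:1]CCC1>>CCO[C@:5]12CCC[C@H:1]1[N:6]=[N:7][C@@H:2]2C(C)=O`.

As drawn, from left to right, this step is a 1,3-dipolar cycloaddition of a diazo compound to an alkene.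

Reading the two sides against each other settles what the drawing can settle. Two bonds form, C2-C5 and N6-C1, and they close a new ring of five atoms, C2, N7, N6, C1 and C5, which shares the C5-C1 edge with the carbon ring. C2-N7 and C5-C1 each drop to a single bond. N7-N6 is drawn double on both sides. In the product, C5 still carries the ethoxy group and C2 the acetyl group. What the drawing leaves open is where on the path the transition state stands, how high it stands, and what energy the reaction has overall.

Throughout, unless the sentence names something else, read every energy as electronic energy at B3LYP-D3(BJ)/def2-SVP in the gas phase and every barrier as measured from the complex of the two partners. Here, the bond orders are of Wiberg's kind, in the IAO basis. The atoms to watch are C2 and C5, and N6 and C1, the two pairs that end up bonded. In the calculation, the point at 1% of the stretch of the path in which the bonds change has an electronic energy at B3LYP-D3(BJ)/def2-SVP in the gas phase of 13.4 kcal/mol above the complex of the two partners, with 2.70 Å for C2-C5 (bond order 0.05), 2.46 Å for N6-C1 (0.06).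

Where does the transition state lie? The transition state is reached at 42% of the stretch of the path in which the bonds change. Judged by how far the bond changes have come, the transition state is early.

How high does it stand? The calculation assigns it a 27.0 kcal/mol barrier at B3LYP-D3(BJ)/def2-SVP in the gas phase, in electronic energy, above the complex of the two partners, with a 30.5 kcal/mol barrier at ωB97M-V/def2-TZVP//B3LYP-D3(BJ)/def2-SVP in the gas phase, in electronic energy, above the complex of the two partners beside that figure. The path has a single stage.

On the far side of the transition state, attention returns to C2 and C5, and to N6 and C1. There, the point at 73% of the stretch of the path in which the bonds change has an electronic energy at B3LYP-D3(BJ)/def2-SVP in the gas phase of 14.9 kcal/mol above the complex of the two partners, with 1.99 Å for C2-C5 (bond order 0.66), 1.74 Å for N6-C1 (0.80). The point at 73% of that stretch is not the path's end: its energy stands 24.1 kcal/mol above the minimum at the product end of the path. The step carries a -9.2 kcal/mol reaction energy at B3LYP-D3(BJ)/def2-SVP in the gas phase, in electronic energy, between the minima at the two ends of the path. With the geometries unchanged, a better level, ωB97M-V/def2-TZVP, gives this step a reaction energy of -17.5 kcal/mol.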